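The bond to be made in `CS[C:6](=[S:8])[O:7][C:5](C)(C)[CH2:3]c1ccco1>>CS[C:6]([SH:8])=[O:7].C[C:5](C)=[CH:3]c1ccco1` is H3-S8, and the bonds to be broken are H3-C3 and C5-O7. The step drawn here, read from left to right, is a Chugaev elimination. The reactant is a xanthate ester: C6 is bonded to a methylthio group, to S8 by a double bond and to O7 by a single bond, and O7 links C6 to C5. C5 bears two methyl groups and C3. C3 is a methylene carbon with H3, another hydrogen and a furan ring, attached at the ring carbon next to the furan oxygen. The transition state has a ring of six reacting atoms: H3, C3, C5, O7, C6 and S8. H3 passes from C3 to S8, and C5 leaves O7. C3-C5 rises to a double bond. O7-C6 rises to a double bond, and C6-S8 drops to a single bond. The two products are separate molecules. One is a monomethyl ester of dithiocarbonic acid, in which C6 bears the methylthio group, O7 as a carbonyl oxygen, and S8, now carrying the former H3. The other is a furan with an alkenyl substituent: C3 bears the ring and one hydrogen, C5 the two methyl groups. Each reaction energy is taken between the separate, relaxed molecules of the two sides; the two levels differ in how the energy is computed, not in the structures: the geometries are those of B3LYP-D3(BJ)/def2-SVP; the energies are electronic, in the gas phase. This step's reaction energy reads 11.1 kcal/mol at B3LYP-D3(BJ)/def2-SVP and 5.3 kcal/mol at B3LYP-D3(BJ)/def2-TZVP, a shift of -5.8 kcal/mol. In this class, with 148 steps counted, the shift has its median at -5.9 kcal/mol; -7.3 kcal/mol to -5.0 kcal/mol holds eight of ten; this step is among those counted and lies inside that span. With a further step of this class in hand, take 5.9 kcal/mol off its reaction energy at B3LYP-D3(BJ)/def2-SVP to estimate the one at B3LYP-D3(BJ)/def2-TZVP, usually to within 1.4 kcal/mol, as far as that span reaches from the median; such a margin covers the move from one level to the other and says nothing of the error left at the second. This step by the rule: 11.1 kcal/mol less 5.9 kcal/mol comes to 5.2 kcal/mol, where B3LYP-D3(BJ)/def2-TZVP gives 5.3 kcal/mol; the difference, 0.1 kcal/mol, is inside the margin.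

How often such an estimate holds was counted on some computed cases of the class; for further cases it may hold less often.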